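`c1c(C(=O)Nc2ccc(Cl)cc2NC(=O)c2ccc(Br)c([c:6]2)OC[CH:2]=[CH2:9])ccc(c1O)Br`

How much does it cost to tie C6 to C2 in this molecule?

Notes to self, the step as drawn: `c1c(C(=O)Nc2ccc(Cl)cc2NC(=O)c2ccc(Br)c([c:6]2)OC[CH:2]=[CH2:9])ccc(c1O)Br>>c1(Br)c(cc(C(Nc2c(cc(Cl)cc2)NC(c2ccc(Br)c3[c:6]2[C@@H:2](CO3)[CH2:9])=O)=O)cc1)O`. What happens here is a closure of a five-membered ring by an aryl radical on an allyl group.

Reading the structures: in the reactant, C6 is the ring carbon with the open valence. One ring neighbour of C6 bears the oxygen of the allyl group, and the other bears an amide carbonyl. Bromine sits on the ring carbon next to the oxygen-bearing one. The allyl chain runs from that oxygen through a methylene to C2, which is double-bonded to the terminal C9. C2-C6 forms and no bond breaks. C9-C2 drops to a single bond, and in the product C9 is a methylene carrying the open valence. The chlorinated ring and the second bromine-bearing ring hold no labelled atom.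

How close are C2 and C6 in the transition state? How much has the double bond stretched there?

The transition state shows C2-C6 of length 2.28 Å at the transition state, against C2-C6 measuring 1.54 Å at the product end of the path. For the double bond, the computation shows C9-C2 at 1.33 Å at the reactant end of the path, C9-C2 measuring 1.35 Å in the transition state and C9-C2 measuring 1.49 Å in the path's last minimum.

Now the cost: values are gas-phase free energy (1 atm, 298 K, Grimme's treatment of low modes), measured from the starting minimum. OrbMol v2 (a neural network potential) gave energies and coordinates.

Tying C6 to C2 comes with a barrier of 1.4 kcal/mol. And where does the step come out? The calculation gives a reaction energy of -28.1 kcal/mol, from one end of the path to the other. The path was traced from a single starting conformer. The potential imitates ωB97M-V in def2-TZVPD.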